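Student: In `[Cl:4][C:2][Cl:8].C1COC(C[C:1]#[CH:9])O1>>C1COC(C[C:1]2=[CH:9][C@@:2]2([Cl:4])[Cl:8])O1`, which bonds have to be made, and which have to go?

Tutor: Two bonds have to be made, C2-C9 and C2-C1. As drawn, from left to right, this step is an addition of a singlet carbene to an alkyne (a cyclopropene forms). Two molecules stand on the left. The first is dichlorocarbene, `[Cl:4][C:2][Cl:8]`, whose carbon C2 carries the two chlorine atoms Cl4 and Cl8. The second, `[CH:9]#[C:1]CC1OCCO1`, is a terminal alkyne with its triple bond between C9 and C1. C9 carries one hydrogen, and C1 carries a methylene group. That group is bonded to a dioxolane ring, a five-membered ring with two oxygen atoms, through the ring carbon that stands between those oxygen atoms. One molecule stands on the right, `[Cl:4][C:2]1([Cl:8])[CH:9]=[C:1]1CC1OCCO1`, and it holds a three-membered ring. The members of that ring are C1, C9 and C2, and C9-C1 is drawn there as a double bond. The drawing shows no bond that breaks between the two sides. C2 has four neighbours on the right: C9, C1, Cl4 and Cl8. On the left it had two. C9 and C1 have three neighbours each on the right, and C2 is one of them. Electronic energies in the gas phase are used throughout; one set of geometries, optimised at B3LYP-D3(BJ)/def2-SVP, serves both levels; by reaction energy is meant the difference between the separate, relaxed molecules of the two sides. For this step the calculation gives a reaction energy of -71.4 kcal/mol at M06-2X/def2-TZVP and of -68.5 kcal/mol at ωB97M-V/def2-TZVP, a shift of +2.9 kcal/mol. Among the 239 steps counted for this class, the same change of level shifts the reaction energy by +2.7 kcal/mol in the median, by +1.9 kcal/mol to +3.4 kcal/mol in eight of ten; among those counted, this step lies inside that span. On a further step of the class, add 2.7 kcal/mol to the value at M06-2X/def2-TZVP, and the result estimates that step's reaction energy at ωB97M-V/def2-TZVP, allowing 0.8 kcal/mol, that span's farthest reach from its median; the margin tells how well the one level can stand in for the other in this class, not how accurate either is. Worked on this step, -71.4 kcal/mol plus 2.7 kcal/mol makes -68.7 kcal/mol; at ωB97M-V/def2-TZVP the calculation gives -68.5 kcal/mol; the difference, 0.2 kcal/mol, is inside the margin.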